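`[CH2:3]=[N+:4]=[N-:2].CC(=O)N[C:9](C)=[CH2:5]>>CC(=O)N[C:9]1(C)[CH2:3][N:4]=[N:2][CH2:5]1`

`[CH2:3]=[N+:4]=[N-:2].C[C:9]([N+](=O)[O-])=[CH2:5]>>C[C:9]1([N+](=O)[O-])[CH2:3][N:4]=[N:2][CH2:5]1`

Taken from left to right as drawn, the one reaction is a 1,3-dipolar cycloaddition of a diazo compound to an alkene and so is the other.

The acetamido member and the nitro member both have the same diazo compound on the left-hand side, its carbon C3 joined to N4 and N4 joined to the end nitrogen N2. Beside it stands an alkene in each member, with the double bond between the methylene carbon C5 and C9, and C9 also bears a methyl group. On the right-hand side of each member stands one molecule with a ring of five atoms: C9, C3, N4, N2 and C5. Two new bonds close that ring: C3-C9 forms, and N2-C5 forms. C3-N4 drops to a single bond, C9-C5 drops to a single bond, and the formal charges on N4 and N2 are gone. The one group that is changed is the substituent on C9. In the acetamido member it is the acetamido group, joined to C9 through its nitrogen; in the nitro member it is the nitro group, also joined through its nitrogen. On both sides of each reaction that group sits directly on C9, an atom whose bonds change: on the left-hand side at one end of the alkene double bond, on the right-hand side on a ring carbon with C3 and C5 as neighbours.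

Either member's reaction energy is a difference between the separate, relaxed molecules of the two sides: right-hand side less left-hand side; what is compared throughout is the electronic reaction energy at B3LYP-D3(BJ)/def2-SVP; the same structures, those optimised in the gas phase, are used in both media; reaction energies are ranked with their signs, the more negative being the lower, and not ranked at 1.0 kcal/mol or less apart. For the reaction energy in the gas phase the calculation returns -28.8 kcal/mol for the acetamido member and -33.1 kcal/mol for the nitro member, so that the nitro member lies 4.3 kcal/mol lower. The acetamido member's reaction energy in a conductor-like polarizable continuum model of toluene amounts to -30.0 kcal/mol, the nitro member's to -34.1 kcal/mol; the difference comes to 4.1 kcal/mol, and the lower value belongs to the nitro member. The nitro member's reaction energy less the acetamido member's equals the energy of an exchange on paper, in which the nitro member's reaction runs forwards and the acetamido member's backwards. From the gas phase to the conductor-like model of toluene, -1.2 kcal/mol is the shift of the acetamido member's reaction energy and -1.0 kcal/mol that of the nitro member's; with its sign, the difference is -4.3 kcal/mol before and -4.1 kcal/mol after the change, 0.2 kcal/mol apart. In this class, where 132 pairs of 150 reactions are counted, this change of medium shifts a reaction energy by 0.9 kcal/mol and the difference within a pair by 0.3 kcal/mol, median sizes; in eight pairs out of ten the difference changes by at most 0.7 kcal/mol; ranking is possible in the gas phase for 92 pairs: in the conductor-like model of toluene the ranking comes out the same in 88, opposite in none, too close to call in 4; that count includes this pair. On a further pair from this class, take the difference as it stands in the gas phase and use that value in the conductor-like model of toluene: eight pairs out of ten stay within 0.7 kcal/mol; the lower member stays the lower in 88 of 92 pairs that can be ranked; for a single reaction energy the median shift is 0.9 kcal/mol, two times the difference's 0.3 kcal/mol or more; the accuracy of the continuum model is not what these counts test. The rule, applied to this pair, misses by 0.2 kcal/mol, within the 0.7 kcal/mol allowed; the ranking is the same both times: the nitro member lies lower in the gas phase and in the conductor-like model of toluene.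

How often such an estimate holds was counted on some computed cases of the class; for further cases it may hold less often.

B3LYP-D3(BJ)/def2-SVP puts the gas-phase reaction energies too high: on the same geometries ωB97M-V/def2-TZVP gives -36.1 kcal/mol for the acetamido member and -38.3 kcal/mol for the nitro member.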